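The step `O=C(C(F)(F)F)[C:6]1=[CH:3]CCC[C@@H:4]1[N:5]=[N+:2]=[N-:8]>>O=C(C(F)(F)F)[C:6]1=[CH:4]CCC[C@H:3]1[N:8]=[N+:2]=[N-:5]` has one bond to make and one to break: N8-C3 forms and N5-C4 breaks. The step drawn here, read from left to right, is a [3,3]-sigmatropic shift of an allylic azide (Winstein rearrangement). The two sides of this step are mirror images of one molecule, which a drawing without stereo marks does not show: the step is degenerate.

The drawing can be read atom by atom. The reactant has a six-membered ring of carbon atoms. In it, C4 carries the azide chain, which runs from N5 through the central N2 to N8 at the open end of the chain. C4 is also bonded to C6, and C6 carries a carbonyl group that bears a trifluoromethyl group. C6 is doubly bonded to C3, which carries one hydrogen, and three methylene groups link C3 back to C4. On the right-hand side of the drawing the same chain hangs from C3, now attached through N8, with N5 at its open end. The carbonyl group stays on C6 on both sides. The ring double bond has a new place as well: C4-C6 rises to a double bond and C6-C3 drops to a single bond. N2 stays bonded to N5 and to N8 on both sides.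

What the drawing leaves open are the height of the barrier and the place of the transition state on the way, and these call for numbers. What follows is electronic energy at B3LYP-D3(BJ)/def2-SVP in the gas phase wherever nothing else is named, with each barrier counted from the minimum at the reactant end of the path. By bond order is meant the Wiberg bond order in the IAO basis. The path has a single stage.

Where does the transition state lie? The transition state lies at 51% of the stretch of the path in which the bonds change. How high does the climb reach from the reactant end? The climb comes out as a 25.0 kcal/mol barrier in electronic energy above the minimum at the reactant end of the path at B3LYP-D3(BJ)/def2-SVP in the gas phase, set beside a 27.1 kcal/mol barrier in electronic energy above the minimum at the reactant end of the path at ωB97M-V/def2-TZVP//B3LYP-D3(BJ)/def2-SVP in the gas phase.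

The atoms to watch around that saddle are N8 and C3 on one side, N5 and C4 on the other. What lengths and bond orders do N8-C3 and N5-C4 have at the point of the path next to it? At 50% of the stretch of the path in which the bonds change the electronic energy at B3LYP-D3(BJ)/def2-SVP in the gas phase is 25.0 kcal/mol above the minimum at the reactant end of the path, with N8-C3 at 2.13 Å (bond order 0.33), N5-C4 at 2.12 Å (0.34). How much of the change in bond order has been made at the transition state? The two forming and breaking bonds have made 51% of their change in bond order at the transition state, on average: by that measure (under 40% early, over 60% late) it is central; where it lies on the way, in per cent of the stretch, is another measure.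

C3 and N8 remain the atoms to look at, beside C4 and N5. How do N8-C3 and N5-C4 stand toward the close of the stretch? At 97% of the stretch of the path in which the bonds change the electronic energy at B3LYP-D3(BJ)/def2-SVP in the gas phase is 10.0 kcal/mol above the minimum at the reactant end of the path, with N8-C3 at 1.55 Å (bond order 0.85), N5-C4 at 2.65 Å (0.04). The point at 97% of that stretch is not the path's end: its energy stands 8.7 kcal/mol above the minimum at the product end of the path. The calculation finds a reaction energy of 1.3 kcal/mol in electronic energy between the minima at the two ends of the path at B3LYP-D3(BJ)/def2-SVP in the gas phase.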